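How far apart do two kinds of calculation put the barrier of this step, and what should I allow for on a next step of the same class?

Look at the drawing: `C/[CH:8]=[CH:2]\O.C=[C:9](C)[N:3](C)N>>C=[C:9](C)[CH:8](C)[CH:2](O)[N:3](C)N`. C2 bears a hydroxyl group and C8 a methyl group, and these two carbons share the double bond of an enol. C2 and C8 each hold one hydrogen as well, whereas C9 and N3 hold none. In the second molecule, a hydrazine, N3 bears a methyl group and an amino group; its third bond goes to C9, which bears a methyl group and carries a double bond to a methylene carbon. This step is classed by the bonds that change in it: a carbon-carbon bond forms, a carbon-nitrogen bond forms, a carbon-nitrogen bond breaks and a carbon-carbon double bond becomes a single bond; the other members are steps that start from two molecules, taken from a public data set and computed anew, that share this pattern. The sorting looks at the changing bonds and at which of them share an atom, at nothing beyond in the molecules; the members hold up to 10 non-hydrogen atoms.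

Now follow the labels across the arrow to see what happens on these four atoms. N3-C9 breaks, and each of its two atoms goes to one carbon of the enol: C9-C8 forms, N3-C2 forms, and C2-C8 drops to a single bond. At the saddle point the reacting atoms C9, C8, C2 and N3 form a ring of four atoms. The product has a new carbon-carbon bond and a new carbon-nitrogen bond: C2 now bears N3 beside its hydroxyl group, and C8 bears the alkenyl carbon C9 beside its methyl group.

Barriers from the separated molecules, in electronic energy, in the gas phase, on geometries optimised at B3LYP-D3(BJ)/def2-SVP. At B3LYP-D3(BJ)/def2-SVP this step's barrier is 56.0 kcal/mol, at ωB97M-V/def2-TZVP 58.4 kcal/mol: a move by +2.4 kcal/mol. Among the 217 steps of its class computed alike the median move is +3.7 kcal/mol; between +2.1 kcal/mol and +5.5 kcal/mol lie eight of ten: this step lies inside that span. The barrier at B3LYP-D3(BJ)/def2-SVP with the class's median added came within 1.8 kcal/mol of the barrier at ωB97M-V/def2-TZVP in eight of ten or more of these steps: allow for as much on a next step of the class. Left as it stands, this step's 56.0 kcal/mol at B3LYP-D3(BJ)/def2-SVP lies 2.4 kcal/mol from its barrier at ωB97M-V/def2-TZVP; the class's median added gives a sum of 59.7 kcal/mol, 1.3 kcal/mol away: within the allowance. This step belongs to the 217 steps counted.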